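How high is the barrier for this step? A model answer starts from the drawing, which shows a cobalt hydride alkene complex turning into a cobalt alkyl: `[CoH:4]<-1(<-[C-:1]#[O+])(<-[C-]#[O+])(<-[C-]#[O+])<-[CH2:5]=[CH:3]1CCSc1ncnc2c1cnn2Cc1ccc(cc1)Cl>>[Co:4](<-[C-:1]#[O+])([C@H:3]([CH3:5])CCSc1ncnc2n(Cc3ccc(Cl)cc3)ncc12)(<-[C-]#[O+])<-[C-]#[O+]`

The change drawn is an insertion of an alkene into a cobalt-hydrogen bond that gives the branched alkyl.

At the start Co4 bears three carbon monoxide ligands. The same metal carries H4 and the side-on alkene C3-C5, and C3 bears a chain that ends in a sulfide on a fused pyrazolopyrimidine with a chlorobenzyl group.

The origin of the structures and energies is the neural network potential OrbMol v2; OrbMol v2 aims to copy ωB97M-V/def2-TZVPD, and a small network taught at this level on similar steps corrected energies and geometries alike.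

At the start the alkene is already lined up with the bond from Co4 to H4. On Co4, C1 starts opposite H4, and at the end it stands beside H4. C5-H4 forms while Co4-H4 and Co4-C5 turn into an agostic contact.

The forecaster was given the drawing, the kind of step, the method and a note on the starting form, but no number.

The forecaster read the start as a compact, electron-rich hydride and judged the Co4-H4 bond weakened by the strongly accepting carbonyl opposite it. It reasoned that the alkene's alignment left little reorganisation beyond moving H4 over to C5 and bending the ligands, and it expected a small barrier, as first-row hydrides of this kind usually migrate easily. It judged that keeping the substituted carbon C3 on the metal put the chain beside the carbonyls and added some strain, while the remote sulfur and heteroaromatic groups had little electronic effect. It expected an agostic contact from the new C5-H4 bond to recover part of the lost metal bonding, which left the step moderately downhill. It reasoned that a low barrier and a downhill step placed the saddle point early to intermediate, with C5-H4 still long and H4 firmly held by Co4.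

Values are gas-phase electronic energy, measured from the starting minimum.

The step passes over a saddle point 1.4 kcal/mol above the start.

The barrier is that of one initial conformer.

Counted from the start, the final form is 7.0 kcal/mol lower, which leaves a return barrier of 8.4 kcal/mol. A complete answer now names its conditions. One barrier of the step, forward or back, is near the method's error. Zero-point energy is left out of the electronic energies, while a hydrogen moves in this step. All three points were calculated with paired spins, as a singlet. One arrangement of the ligands was computed. No other reactive group of the molecule was tested.

The hydrogen transfer is then followed through its distances. C5-H4 is 1.67 Å in the transition structure and 1.17 Å in the second minimum. At the transition state Co4-H4 reads 1.50 Å; it is 1.48 Å in the first minimum and 1.75 Å in the second minimum. Co4-C5 is 2.20 Å in the first minimum, 2.13 Å at the saddle and 2.21 Å in the second minimum. The carbon frame comes next. Co4-C3 goes from 2.09 Å in the transition state to 1.97 Å in the second minimum. C3-C5 stands at 1.40 Å at the saddle point, against 1.36 Å in the first minimum and 1.50 Å in the second minimum. Co4-C1 is 1.79 Å in the first minimum, 1.78 Å at the saddle point and 1.78 Å in the second minimum. The angles complete the picture of the saddle: the angle Co4-H4-C5 measures 84° at the saddle point, and the angle C3-Co4-H4 measures 90° in the transition structure. At the end H4 and C5 are held by Co4 in an agostic contact, which the drawing leaves out.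

The verdicts end the answer. For the barrier the guess came to 4.5 kcal/mol, 3.1 kcal/mol too high. For the end minus the start the guess, -7.0 kcal/mol, equals what was computed. On C5-H4 in the transition structure the forecaster offered 1.75 Å, which is 0.08 Å too long. On Co4-H4 in the transition structure the forecaster said 1.53 Å, which is 0.03 Å too long. The calculation did not choose which carbon ends on cobalt; the drawing set it.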